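`C[C:2](=O)[O:5]/[CH:8]=[C:9](/CC#N)[C:7](C)=[O:4]>>C[C:2](=O)[O:4]/[C:7](C)=[C:9](/CC#N)[CH:8]=[O:5]`

`CCC/[C:9](=[CH:8]/[O:5][C:2](C)=O)[C:7](C)=[O:4]>>CCC/[C:9]([CH:8]=[O:5])=[C:7](\C)[O:4][C:2](C)=O`

The two reactions drawn here belong to one class: read from left to right, each is a 1,5-shift of an acyl group between the two oxygens of an enol ester of a 1,3-dicarbonyl compound.

The single change between the two structures is the group on C9: a cyanomethyl group in the cyanomethyl member, a propyl group in the propyl member. The rest of the two drawings is identical. Each reactant carries an acetyl group, built on C2, at O5. O5 is joined to C8, which bears one hydrogen and is double-bonded to C9. C9 also bears C7, the carbonyl carbon of a methyl ketone, with O4 as its oxygen. The chain O4, C7, C9, C8, O5 links the two oxygens. In both reactions the bond O4-C2 forms and the bond O5-C2 breaks, and the acetyl group ends on O4. Along the chain, C8-O5 rises to a double bond, O4-C7 drops to a single bond, C7-C9 rises to a double bond and C9-C8 drops to a single bond. The varied group stands on the middle atom of this chain: C9 belongs to neither O4-C2 nor O5-C2, and one carbon separates it from each oxygen. Each product is an enol acetate at C7 in which C9 bears the aldehyde carbon C8, with O5 as its oxygen, beside its cyanomethyl or propyl group.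

Both levels use one set of geometries, optimised at B3LYP-D3(BJ)/def2-SVP; the numbers compared are electronic energies in the gas phase; no lower barrier is named where the two lie within 1.0 kcal/mol; the zero of both barriers is the reactant at its lowest located minimum.

At M06-2X/def2-TZVP, the cyanomethyl member has a barrier of 22.6 kcal/mol and the propyl member one of 21.3 kcal/mol: the propyl member has the lower barrier, by 1.3 kcal/mol.

For the cyanomethyl member the barrier at ωB97M-V/def2-TZVP is 20.0 kcal/mol, for the propyl member it is 18.8 kcal/mol: the two lie 1.2 kcal/mol apart, and the propyl member has the lower barrier.

Set against M06-2X/def2-TZVP, ωB97M-V/def2-TZVP moves the cyanomethyl member's barrier by -2.6 kcal/mol and the propyl member's by -2.5 kcal/mol; the propyl member's barrier less the cyanomethyl member's makes a gap of -1.3 kcal/mol before the change and of -1.2 kcal/mol after, a move of 0.1 kcal/mol.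

Over 311 counted pairs, made of 235 reactions of this class, 2.3 kcal/mol is the median size of a barrier's move and 0.2 kcal/mol that of a gap's; eight of ten gaps move by 0.4 kcal/mol or less; 170 of the pairs have a gap that is called at M06-2X/def2-TZVP: at ωB97M-V/def2-TZVP the order is kept in 158 of these, turned round in none and too close to call in 12; the count takes in this pair too.

If a further pair of this class is in question, take the gap at M06-2X/def2-TZVP as the estimate of the gap at ωB97M-V/def2-TZVP, usually to within 0.4 kcal/mol; the barriers themselves move at least twice as far: 2.3 kcal/mol in the median against 0.2 kcal/mol; these numbers are on the change of level alone, not on how true either level is.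

This pair's gap moves by 0.1 kcal/mol, within the allowance of 0.4 kcal/mol; the propyl member has the lower barrier at M06-2X/def2-TZVP and at ωB97M-V/def2-TZVP alike: the order holds.

How often such an estimate holds was counted on some computed cases of the class; for further cases it may hold less often.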